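`[CH2:4]=[N+:6]=[N-:1].CC(=O)O[CH:8]=[C:7](C)C>>CC(=O)O[C@H:8]1[CH2:4][N:6]=[N:1][C:7]1(C)C`

`[CH2:4]=[N+:6]=[N-:1].COC(=O)[CH:8]=[C:7](C)C>>COC(=O)[C@@H:8]1[CH2:4][N:6]=[N:1][C:7]1(C)C`

Taken from left to right as drawn, the one reaction is a 1,3-dipolar cycloaddition of a diazo compound to an alkene and so is the other.

The acetoxy member and the methoxycarbonyl member have the same diazo compound on the left-hand side: a chain of C4, N6 and N1 with a methylene end at C4, a positive formal charge on N6 and a negative one on N1. Beside it stands an alkene with the double bond C8-C7; C7 carries two methyl groups, and C8 carries one hydrogen and the group that varies. The right-hand side of each reaction is one molecule, a ring of five atoms running C8, C4, N6, N1, C7 and closing back to C8, with the formal charges gone. C4-C8 forms, joining the methylene end to C8, and N1-C7 forms, joining the terminal nitrogen to C7. C4-N6 drops to a single bond, and C8-C7 drops to a single bond. The one change from member to member is the group on C8, an atom whose bonds change, and it stands there on both sides. In the acetoxy member it is an acetoxy group, bonded to C8 through an oxygen atom, with that oxygen between C8 and the carbonyl carbon. In the methoxycarbonyl member it is a methoxycarbonyl group, bonded to C8 directly through its carbonyl carbon.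

Right-hand side less left-hand side, taken between the separate, relaxed molecules of the two sides: that is either member's reaction energy; the same structures, those optimised at B3LYP-D3(BJ)/def2-SVP, are used at both levels; the four reaction energies are electronic energies, computed for the gas phase; which member has the lower, that is the more negative, reaction energy is said only for differences above 1.0 kcal/mol. The reaction energies at M06-2X/def2-TZVP are -36.5 kcal/mol (the acetoxy member) and -34.8 kcal/mol (the methoxycarbonyl member); the difference comes to 1.7 kcal/mol, and the lower value belongs to the acetoxy member. At ωB97M-V/def2-TZVP the acetoxy member shows a reaction energy of -40.7 kcal/mol, the methoxycarbonyl member one of -38.5 kcal/mol: the acetoxy member is lower in reaction energy by 2.2 kcal/mol. Run the methoxycarbonyl member's reaction forwards and the acetoxy member's backwards, on paper: the energy of that exchange is the methoxycarbonyl member's reaction energy less the acetoxy member's. The shifts from M06-2X/def2-TZVP to ωB97M-V/def2-TZVP are -4.2 kcal/mol (the acetoxy member) and -3.7 kcal/mol (the methoxycarbonyl member); with its sign, the difference is +1.7 kcal/mol before and +2.2 kcal/mol after the change, 0.5 kcal/mol apart. Within the class (132 counted pairs from 150 reactions), by size, reaction energies shift by 3.7 kcal/mol in the median and differences change by 0.2 kcal/mol; eight in ten differences change by no more than 0.4 kcal/mol; a lower member can be named at M06-2X/def2-TZVP in 85 pairs: at ωB97M-V/def2-TZVP the same member is lower in 80, the other in none, and the call is too close in 5; this pair is part of that count. For a pair of the class that was not counted, the difference at ωB97M-V/def2-TZVP can be put equal to the one at M06-2X/def2-TZVP, a rule that is off by 0.4 kcal/mol or less eight times out of ten; the ranking is kept in 80 of 85 ranked pairs; for a single reaction energy the median shift is 3.7 kcal/mol, two times the difference's 0.2 kcal/mol or more; whether either level is right in itself, these counts do not say. The rule, applied to this pair, misses by 0.5 kcal/mol, outside the 0.4 kcal/mol allowed; and the acetoxy member keeps the lower reaction energy from M06-2X/def2-TZVP to ωB97M-V/def2-TZVP.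

How often such an estimate holds was counted on some computed cases of the class; for further cases it may hold less often.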